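Three bonds have to break in `C[CH:6](C)[C@H:4]1C[C@H:1]1[OH:3]`: C6-H6, C4-C1 and O3-H3 are lost. One new bond, H6-H3, forms. The products are `C[C:6](C)=[CH:4]C[CH:1]=[O:3]` and `[H][H]`.

What else follows from the drawing? C4-C1 is an edge of the three-membered carbon ring, so the ring opens. C6-C4 rises to a double bond, and C1-O3 rises to a double bond as well. The hydroxyl group ends as an aldehyde, and the isopropyl carbon C6 ends as one end of an alkene.

How do the reacting atoms meet? Going round from H3 to O3, C1, C4, C6 and H6 and back to H3, the reacting atoms form a ring of six atoms at the saddle point.

Where do the geometries come from? The saddle point and the minima on both sides of it were optimised at B3LYP-D3(BJ)/def2-SVP; every other level is a single point on these structures.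

How high is the barrier, and how far does the number depend on the level named beside it? An energy needs its convention: the level is B3LYP-D3(BJ)/def2-SVP in the gas phase and the energies are given in electronic energy, unless something else is named; a barrier is counted from the minimum at the reactant end of the path.

What does the dispersion term do within the geometry's own level? In the calculation, at B3LYP-D3(BJ)/def2-SVP, in electronic energy, the D3(BJ) dispersion term lowers the barrier, counted from the minimum at the reactant end of the path, by 1.8 kcal/mol.

What does the change to the other functional and basis set do? Here going from B3LYP-D3(BJ)/def2-SVP to M06-2X/def2-TZVP//B3LYP-D3(BJ)/def2-SVP, in electronic energy in the gas phase, raises the barrier, counted from the minimum at the reactant end of the path, by 9.0 kcal/mol.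

Which barriers stand behind these shifts? For this one saddle point, the barrier in electronic energy above the minimum at the reactant end of the path in the gas phase, always with the saddle point and the minima on both sides as optimised at B3LYP-D3(BJ)/def2-SVP, comes to 50.0 kcal/mol at B3LYP-D3(BJ)/def2-SVP, 51.8 kcal/mol at B3LYP/def2-SVP and 58.9 kcal/mol at M06-2X/def2-TZVP.

And where do the products lie against the reactant? The geometry's own level yields a reaction energy of 10.7 kcal/mol in electronic energy between the minima at the two ends of the path at B3LYP-D3(BJ)/def2-SVP in the gas phase. With the dispersion term left out there is a reaction energy of 9.9 kcal/mol in electronic energy between the minima at the two ends of the path at B3LYP/def2-SVP//B3LYP-D3(BJ)/def2-SVP in the gas phase. The third level returns a reaction energy of 16.4 kcal/mol in electronic energy between the minima at the two ends of the path at M06-2X/def2-TZVP//B3LYP-D3(BJ)/def2-SVP in the gas phase.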